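`N#CC[N:9]=[N+:8]=[N-:2].CS(=O)(=O)[C:4](C)=[CH2:3]`

Two bonds have to be made, N9-C3 and N2-C4, and none of the drawn bonds has to be broken outright. That is where a sceptical reader starts, and every further claim needs a number.

The partners are the azide `N#CC[N:9]=[N+:8]=[N-:2]` and the vinyl sulfone `CS(=O)(=O)[C:4](C)=[CH2:3]`. In the azide, N9 carries the cyanomethyl group, N8 is the middle nitrogen with the formal positive charge, and N2 is the terminal nitrogen with the formal negative charge. In the alkene, C3 is the methylene end, while C4 bears both the methyl group and the methylsulfonyl group. The product is `CS(=O)(=O)[C@:4]1(C)[N:2]=[N:8][N:9](CC#N)[CH2:3]1`, a five-membered ring in which N9 is joined to C3 and N2 to C4. In the drawing, C3-C4 drops to a single bond, and N9-N8 drops to a single bond as well. The reacting atoms N9, N8, N2, C4 and C3 form a ring of five atoms at the transition state.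

What remains open after reading the drawings? Where on the path does the transition state lie? How high is it? Does the path contain a resting place between the two ends? How far has each of the two new bonds come at the top, and where does each stand near the product end?

Two conventions are needed to make any answer readable. For the bonds, bond orders are Wiberg bond orders in the IAO basis. For the energies, the level is B3LYP-D3(BJ)/def2-SVP in the gas phase and the energies are given in electronic energy, unless something else is named; a barrier is counted from the complex of the two partners.

The question of a resting place comes up at once, and in the calculation the path runs in one stage. There is then a single top to locate, and the transition state comes at 42% of the stretch of the path in which the bonds change. The things to look at there are the two gaps between nitrogen and carbon and what the energy is: at 42% of the stretch of the path in which the bonds change the electronic energy at B3LYP-D3(BJ)/def2-SVP in the gas phase is 21.6 kcal/mol above the complex of the two partners, with N9-C3 at 2.09 Å (bond order 0.37), N2-C4 at 2.22 Å (0.31). As a verdict on its position, judged by how far the bond changes have come, the transition state is early.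

How much trust does that height deserve? The path's own value is a barrier of 21.6 kcal/mol in electronic energy above the complex of the two partners at B3LYP-D3(BJ)/def2-SVP in the gas phase. A second functional on the same geometry yields a barrier of 24.8 kcal/mol in electronic energy above the complex of the two partners at ωB97M-V/def2-TZVP//B3LYP-D3(BJ)/def2-SVP in the gas phase.

A sceptic also asks at which place each new bond is midway through its change. The computed bond orders say that N9-C3 reaches half of its change at 51% of the stretch of the path in which the bonds change, and that N2-C4 reaches half of its change at 56% of that stretch.

What is left is the product end of the stretch. The points of interest there are whether the two nitrogen-carbon distances have reached the range of ordinary single bonds, what their bond orders are, and on which side of the starting complex the energy lies. According to the computed path, at 97% of the stretch of the path in which the bonds change the electronic energy at B3LYP-D3(BJ)/def2-SVP in the gas phase is 11.2 kcal/mol below the complex of the two partners, with N9-C3 at 1.54 Å (bond order 0.93), N2-C4 at 1.63 Å (0.89).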